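Given `C/[C:2](N)=[N:4]\[C@H:6](N)[N:1](C)C>>C[C@@:2](N)(/[N:4]=[CH:6]/N)[N:1](C)C`, the forecaster thought of an intramolecular shift of the dimethylamino group. N1 would leave C6 and would attach to C2 across the intervening N4. On the left, C6 carries a hydrogen, an amino group and N1, while C2 carries a methyl group and an amino group and is drawn double-bonded to N4. On the right, C2 carries the methyl group, its amino group, N1 and N4, and C6 keeps its hydrogen and its amino group. In this change C6-N1 breaks, N1-C2 forms, C2-N4 drops to a single bond and C6-N4 rises to a double bond. N1, C2, N4 and C6 make up the ring of four atoms at the transition state.

The forecaster reasoned that the amino group on C6 and the lone pair on N4 would push electron density toward C6, and that the lone pair of N1 would attack C2. The forecaster judged that a four-centre shift would lack strong help from conjugation. The amino group on C6 should still support positive character developing at that carbon. The nucleophilic tertiary amine N1 should help as well. The forecaster concluded that the barrier would lie below what a plain hydrocarbon shift would need.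

The forecaster judged reactant and product to be close in type, so the step should be roughly thermoneutral and the transition state should lie about midway along the path. The forecaster pictured both partial bonds to N1 stretched to a similar degree in the tight four-membered arrangement. The breaking C6-N1 was expected to be marginally shorter than the forming N1-C2, because the forming bond would go to the methyl-bearing carbon.

Turning to the calculation, the path has a single stage. The motion over its top has a single imaginary frequency of 290i cm-1. Of the stretching of the two forming and breaking bonds in the imaginary mode, C6-N1 makes up 52%.

How high is that top? Unless something else is named, an energy here is an electronic energy at ωB97M-V/def2-TZVP on geometries from B3LYP-D3(BJ)/def2-SVP in the gas phase, and a barrier is counted from the minimum at the reactant end of the path. The calculation gives a 51.2 kcal/mol barrier in electronic energy above the minimum at the reactant end of the path at ωB97M-V/def2-TZVP//B3LYP-D3(BJ)/def2-SVP in the gas phase. The blind forecast of 40.0 kcal/mol for the barrier in electronic energy above the minimum at the reactant end of the path at ωB97M-V/def2-TZVP//B3LYP-D3(BJ)/def2-SVP in the gas phase was 11.2 kcal/mol too low. Next comes a reaction energy of 2.8 kcal/mol in electronic energy between the minima at the two ends of the path at ωB97M-V/def2-TZVP//B3LYP-D3(BJ)/def2-SVP in the gas phase.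

Now the geometry. The breaking bond runs from C6-N1 at 1.48 Å at the reactant end of the path to C6-N1 at 2.13 Å at the transition state. The forecast of 2.02 Å for C6-N1 was 0.11 Å too short, which counts as a hit. The forming bond runs from N1-C2 at 2.17 Å to N1-C2 at 1.49 Å at the product end of the path. The blind forecast of 2.08 Å for N1-C2 at the transition state was 0.09 Å too short, which counts as a hit. C6-N1 at the transition state, 2.13 Å, is shorter than N1-C2, 2.17 Å.

How far have the bonds come? For this question, by bond order is meant the Wiberg bond order in the IAO basis, by charge the IAO charge, at B3LYP-D3(BJ)/def2-SVP. The pair at N1 shows N1-C2 with a bond order of 0.33 at the transition state and C6-N1 with a bond order of 0.35. The pair at N4 shows C2-N4 with a bond order of 1.27 and C6-N4 with a bond order of 1.33. N1-C2 has covered 34% of the way to its product bond order, and C6-N1 has covered 63% of the way to its product bond order. On average the two forming and breaking bonds stand at 49% of their change in bond order, with a synchronicity of 0.70 at the transition state. The blind forecast that the transition state would be central holds: this is a central transition state.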